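The purine ether arm, the oxygen-containing ring fused to benzene at its far end, and the cobalt that holds the whole complex are the same on both sides of the step you asked about: `[CoH:5]<-1(<-[P:2](C)(C)c2ccccc2)(<-[C-]#[O+])(<-[C-]#[O+])<-[CH:1](=[CH2:4]1)COc1c2ncn([C@H]3COc4c(CO3)cccc4)c2ncn1>>[Co:5]([CH2:4][CH2:1]COc1ncnc2n(cnc21)[C@@H]1OCc2c(cccc2)OC1)(<-[C-]#[O+])(<-[P:2](C)(c1ccccc1)C)<-[C-]#[O+]`

You wanted to know where H5 goes, and the drawing is the place to begin. Arrows mark atoms through which ligands lend electrons to the metal, and neighbouring carbons with arrows are held side-on as one unit. In kind, the step is an insertion of an alkene into a cobalt-hydrogen bond that gives the linear alkyl. The ligands on Co5 at the start include dimethylphenylphosphine and two carbon monoxide ligands. H5 starts on Co5, C1 is the alkene carbon that carries the ether arm, and C4 is the terminal alkene carbon. In the final drawing, Co5 is bonded to C4, while C1 carries the former H5 along with the ether arm. The alkene starts lined up with the bond from Co5 to H5. On Co5, P2 starts beside H5, and at the end it still stands beside H5. C1-H5 forms while Co5-H5 and Co5-C1 turn into an agostic contact. At the end H5 and C1 are held by Co5 in an agostic contact that is not drawn. The origin of energies and structures is a neural network potential, OrbMol v2; OrbMol v2 imitates ωB97M-V/def2-TZVPD, and a small network trained at that level on similar steps corrected both geometries and energies. The complex was taken as a singlet at all three points.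

The forecaster was given the drawing, the kind of step, the method and a note on the starting form, but no number. The forecaster began from a crowded, electron-rich cobalt hydride and reasoned that the alkyl formed in the step would be short of electrons, yet could recover some stabilisation through an agostic contact from a neighbouring carbon-hydrogen bond. It judged that little reorganisation was needed and that hydrogen migration to a bound alkene on cobalt was very easy, which pointed to a small barrier. It reasoned that the carbonyls withdrew electron density while the phosphine donated strongly, strengthening back-donation to the alkene and making its release slightly harder. It also expected the phosphine to hinder the motion a little, and the delivery of H5 to the substituted carbon C1, whose ether arm had to swing away, to raise the barrier slightly above that of a simple terminal alkene. The forecaster reasoned that the new carbon-hydrogen and cobalt-carbon bonds favoured the product, while the vacant site took back part of the gain, leaving a mildly downhill step. For the saddle point it pictured H5 bridging Co5 and C1, with the cobalt-hydrogen bond stretched only modestly and the forming carbon-hydrogen bond still long, as in an early transition state.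

The measure is gas-phase electronic energy, from the starting minimum. The calculation locates a saddle point 3.1 kcal/mol above the start. The barrier is that of one starting conformer. On the barrier the forecaster offered 6.0 kcal/mol, which is 2.9 kcal/mol too high. Counted from the start, the final form is 5.2 kcal/mol lower. The final form faces a return barrier of 8.3 kcal/mol. The guess for the end minus the start, -7.0 kcal/mol, came out 1.8 kcal/mol too low.

Now follow H5. Co5-H5 is 1.49 Å in the transition structure, against 1.47 Å at the start and 1.75 Å at the end. For Co5-H5 in the transition state the forecast was 1.54 Å, 0.05 Å too long. At the transition state C1-H5 is 1.62 Å, at the end 1.17 Å. The guess of 1.70 Å for C1-H5 in the transition structure ended up 0.08 Å too long. The angle Co5-H5-C1 is 85° in the transition structure, and the angle C4-Co5-H5 measures 87° at the saddle point. Turn next to the carbons of the former alkene. C1-C4 comes to 1.41 Å in the transition state, against 1.36 Å at the start and 1.50 Å at the end, and Co5-C4 goes from 2.06 Å at the transition state to 1.96 Å at the end. Co5-C1 is 2.21 Å at the start, 2.11 Å in the transition state and 2.22 Å at the end. At the saddle point Co5-P2 measures 2.22 Å; it is 2.19 Å at the start and 2.23 Å at the end.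

Electronic energies hold no zero-point energy, and a hydrogen moves in this step. Only this step of the cycle was calculated. Forms with the ligands rearranged were not computed, and no other reactive group of the molecule was examined. The calculation did not choose which carbon ends on cobalt; the drawing set it.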